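`CCC[C@H:4]([CH3:9])[O:2][C:1](SC)=[S:6]>>CCC[CH:4]=[CH2:9].CS[C:1](=[O:2])[SH:6]`

`CS[C:1](=[S:6])[O:2][C@H:4](C#N)[CH3:9]>>CS[C:1]([SH:6])=[O:2].N#C[CH:4]=[CH2:9]`

The two reactions drawn here belong to one class: read from left to right, each is a Chugaev elimination.

Both reactions share one framework: a methyl xanthate in which C1 carries a methylsulfanyl group, a double bond to S6 and a single bond to O2, while O2 is bonded to the secondary carbon C4. C4 also bears a methyl group, whose carbon is C9, and H9 is one of the hydrogens on C9. The same changes are drawn for the 2-pentyl member and the 1-cyanoethyl member: the H9-S6 bond forms, the H9-C9 bond breaks and the C4-O2 bond breaks. C9-C4 rises to a double bond, O2-C1 rises to a double bond and C1-S6 drops to a single bond. At the transition state the reacting atoms form a ring of six atoms. The one group that is changed stands directly on C4, an atom that loses its bond to O2: the 2-pentyl member has a propyl chain there, the 1-cyanoethyl member a cyano group. The 2-pentyl member gives pentene and the 1-cyanoethyl member gives acrylonitrile. The second product, common to both, is the thiol in which C1 bears the methylsulfanyl group, O2 and S6.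

One set of geometries, from the gas phase, serves both media; the kind of energy and the level stay the same throughout: electronic energy, at B3LYP-D3(BJ)/def2-SVP; a barrier means, for both members, the height above the reactant at its lowest located minimum; gaps of 1.0 kcal/mol or less are left uncalled.

In the gas phase the barrier is 37.1 kcal/mol for the 2-pentyl member and 35.1 kcal/mol for the 1-cyanoethyl member, a gap of 2.0 kcal/mol with the 1-cyanoethyl member as the lower.

In a conductor-like polarizable continuum model of toluene one finds a barrier of 35.8 kcal/mol for the 2-pentyl member and of 35.2 kcal/mol for the 1-cyanoethyl member, a gap of 0.6 kcal/mol: too close to call.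

From the gas phase to the conductor-like model of toluene the 2-pentyl member's barrier moves by -1.3 kcal/mol and the 1-cyanoethyl member's by +0.1 kcal/mol; the gap between the two, counted as the 1-cyanoethyl member's barrier less the 2-pentyl member's, changes from -2.0 kcal/mol to -0.6 kcal/mol, by 1.4 kcal/mol.

Taking the counted pairs of the class together, 117 pairs of 137 reactions, the median size of a barrier's move is 0.8 kcal/mol, that of a gap's move 0.3 kcal/mol; 0.7 kcal/mol or less is the move of eight gaps in ten; the order that is called in the gas phase, in 85 pairs, stands in the conductor-like model of toluene in 78, is turned round in none and is too close to call in 7; the count takes in this pair too.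

As for a further pair of this class, take the gap in the gas phase as the estimate of the gap in the conductor-like model of toluene, usually to within 0.7 kcal/mol; a barrier by itself moves by 0.8 kcal/mol in the median, at least twice as far as a gap (0.3 kcal/mol); none of these numbers says how accurate the continuum model is.

Worked on this pair: a move of 1.4 kcal/mol, beyond the allowance of 0.7 kcal/mol; and the order that is called in the gas phase cannot be called in the conductor-like model of toluene.

How often such an estimate holds was counted on some computed cases of the class; for further cases it may hold less often.

Outside that comparison, on the same geometries, the more reliable ωB97M-V/def2-TZVP gives gas-phase barriers of 43.5 kcal/mol for the 2-pentyl member and 44.0 kcal/mol for the 1-cyanoethyl member. By those values the two barriers are too close to rank. In toluene, by the same solvent shifts as above, they become 42.2 kcal/mol for the 2-pentyl member and 44.1 kcal/mol for the 1-cyanoethyl member, so there the 2-pentyl member has the lower barrier.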